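The forecaster could see the structures, the bonds that change, the level, the medium and what was asked, and it could see no number of the calculation. Energies, lengths and bond orders lay outside its view. The step is drawn as `C[N:1]1[CH:8]=[C:4](Cc2ccccc2)[C:3](=O)[C:7]1=[O:9]>>C/[N:1]=[CH:8]/[C:4](Cc1ccccc1)=[C:3]=O.[C-:7]#[O+:9]`. The step drawn here, read from left to right, is a loss of carbon monoxide from a pyrrole-2,3-dione to an imidoylketene.

The ring of the reactant has five atoms: N1, C8, C4, C3 and C7. N1 bears a methyl group, C4 bears a benzyl group, and C3 and C7 are both carbonyl carbons, with O9 on C7. Two bonds break, N1-C7 and C7-C3, and C7 leaves with O9 as carbon monoxide. In the open chain N1-C8 rises to a double bond, C3-C4 rises to a double bond and C4-C8 drops to a single bond, and in the leaving fragment C7-O9 rises to a triple bond. C3 ends as the ketene carbon. Two questions stand open from the drawing alone: how high the step climbs, and how the two breaking bonds stand at the saddle point.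

The forecaster judged the two breaking bonds to be very different. The forecaster judged the link between the two carbonyl carbons to be the weakest in the ring. The forecaster thought N1-C7 an amide bond strengthened by donation from the nitrogen lone pair into the carbonyl. The forecaster inferred a transition state with C7-C3 stretched toward a broken bond and N1-C7 lengthened much less. The forecaster argued that the step should be uphill because it would give up an amide stabilisation and a carbonyl group. It reasoned that heavy bond breaking should precede any stabilisation from the fragments. The forecaster concluded that both points should raise the barrier, and it expected the transition state to lie late with the geometry of the imidoylketene largely developed.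

The account of the calculation opens with energy. Energies are given in electronic energy at ωB97M-V/def2-TZVP//B3LYP-D3(BJ)/def2-SVP in the gas phase, unless something else is named, and a barrier is counted from the reactant at its lowest located minimum. The overall step comes with a 30.3 kcal/mol reaction energy in electronic energy between the separate, relaxed molecules of the two sides at ωB97M-V/def2-TZVP//B3LYP-D3(BJ)/def2-SVP in the gas phase. The climb to the saddle point comes out as a barrier of 45.1 kcal/mol in electronic energy above the reactant at its lowest located minimum at ωB97M-V/def2-TZVP//B3LYP-D3(BJ)/def2-SVP in the gas phase. The blind forecast of 38.0 kcal/mol for the barrier in electronic energy above the reactant at its lowest located minimum at ωB97M-V/def2-TZVP//B3LYP-D3(BJ)/def2-SVP in the gas phase lies 7.1 kcal/mol under the calculated value.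

The question now moves from energy to geometry, and the path itself is the place to begin. The path has a single stage. The two breaking bonds can be taken one at a time, beginning with the bond to nitrogen. The optimised structures place N1-C7 at 1.39 Å at the reactant end of the path and N1-C7 at 2.13 Å at the transition state. The forecast of 1.62 Å for N1-C7 is 0.51 Å shorter than the calculated value. The other breaking bond has C7-C3 at 1.57 Å at the reactant end of the path and C7-C3 at 2.21 Å at the transition state. The forecast of 2.20 Å for C7-C3 is 0.01 Å shorter than the calculated value and counts as a hit.

Lengths alone leave open how much of each bond remains, and electron counts can speak to that. By bond order is meant the Wiberg bond order in the IAO basis, by charge the IAO charge, at B3LYP-D3(BJ)/def2-SVP. The bond order of N1-C7 at the transition state, 0.29, and that of C7-C3, 0.27, are about the same. The ring bonds that stay in the chain carry a bond order of 1.74 for N1-C8 at the transition state, a bond order of 1.49 for C3-C4 and a bond order of 1.16 for C4-C8. The leaving fragment has a bond order of 2.35 for C7-O9.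

Charge is part of the account as well, and the two ends of the comparison are the reactant and the saddle point. These structures carry 0.37 e on C7 at the reactant end of the path and 0.20 e on C7 at the transition state. The same structures carry -0.16 e on N1 at the reactant end of the path and -0.23 e on N1 at the transition state. They also carry 0.30 e on C3 at the reactant end of the path and 0.41 e on C3 at the transition state.

The remaining question is where the saddle point stands between the two ends of the path. N1-C7 stands at 76% of its change in bond order, and C7-C3 stands at 68% of its change in bond order. The two breaking bonds have made 72% of their change in bond order on average, with a synchronicity of 0.95 at the transition state. On the position of the saddle point along the path, the blind forecast that the transition state would be late holds: this is a late transition state.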